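Question: how high is the barrier of the step `c12c(c(cs2)-c2ccc(C)cc2)c(ncn1)S[C@H]([C:7]([O-:3])=O)CC.[CH3:1][Br:4]>>s1c2c(c(ncn2)S[C@H]([C:7](=O)[O:3][CH3:1])CC)c(-c2ccc(cc2)C)c1.[Br-:4]`, and which number carries that name?

On the left, O3 bears the formal negative charge and is bonded to the carboxylate carbon C7. C7 is attached to a stereocentre that carries an ethyl group and a sulfur atom, and that sulfur links it to a fused bicyclic ring system. The other reacting carbon, C1, is a methyl carbon with Br4 as its only other neighbour. On the right, O3-C1 is a new bond and C1-Br4 is lost. C7 and O3 belong to an ester group in the product, and bromide stands alone as an anion.

The step is an SN2 attack on an alkyl halide by a carboxylate.

Two questions are open. How high is the saddle point in each kind of energy, and how much depends on the zero of the count?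

For the answer, values are gas-phase electronic energy, counted from the separate molecules, unless said otherwise. OrbMol v2 (a neural network potential) yielded both geometries and energies.

On that convention this step has a 2.3 kcal/mol barrier, in electronic energy, above the separate molecules. The next kind of energy here is free energy. The treatment of low modes after Grimme gives each vibration an entropy between that of a harmonic oscillator and that of a free rotor, closer to the rotor the softer the vibration, while zero-point energy and enthalpy stay harmonic. With that treatment the step has a 13.6 kcal/mol barrier, in free energy (low modes after Grimme, 1 atm and 298 K), above the separated molecules. Free energy instead of electronic energy raises the barrier from the separated molecules by 11.3 kcal/mol. The barrier is that of one initial conformer.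

Now the zero. The substrate and the bromomethane also offer a second one, the bound pair of the two molecules. Here the step has a 13.3 kcal/mol barrier, in electronic energy, above the complex of the two partners. The electronic barrier is 11.0 kcal/mol higher from the two partners' complex than from the isolated molecules. In free energy the same zero gives a 14.2 kcal/mol barrier, in free energy, above the complex of both partners. The potential stands in for ωB97M-V with def2-TZVPD.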